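The bonds in question can be read off `C[C@@H:3]1[C:1](=O)[CH:5]=[C:4]1c1ccncc1>>C/[CH:3]=[C:4](\c1ccncc1)[CH:5]=[C:1]=O`: C1-C3 has to break, and no bond has to form between atoms not already joined. C1-C5 rises to a double bond, C4-C3 rises to a double bond, and C5-C4 drops to a single bond. The step drawn here, read from left to right, is an electrocyclic ring opening of a cyclobutenone to a vinylketene.

The starting ring has four carbons. C1 carries the carbonyl oxygen, C3 carries the methyl group and a hydrogen, C4 carries the pyridine ring, and C5 carries a hydrogen. In the open chain, C1 keeps its oxygen and has C5 as its one carbon neighbour, while C3 stays bonded to C4 and still carries its methyl group.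

What is open? How far does C1-C3 stretch on the way to the transition state? Do the other three bonds move along with it? How high is the climb?

The optimised structures have C1-C3 at 1.57 Å at the reactant end of the path and C1-C3 at 2.09 Å at the transition state. For the next numbers, bond orders are Wiberg bond orders in the IAO basis and charges are IAO charges, at B3LYP-D3(BJ)/def2-SVP. The breaking bond shows C1-C3 with a bond order of 0.43 at the transition state, and C1-C3 has made 56% of its change in bond order. The other three stand at C1-C5 with a bond order of 1.35, C4-C3 with a bond order of 1.29 and C5-C4 with a bond order of 1.36. The transition state is central, and along the path the bonds change in one stage.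

Does either end of the breaking bond pick up charge as it stretches? The carbonyl carbon has a charge of 0.37 e on C1 at the reactant end of the path and a charge of 0.39 e on C1 at the transition state. The methyl-bearing carbon has a charge of -0.15 e on C3 at the reactant end of the path and a charge of -0.20 e on C3 at the transition state.

Now the energy. The setting, unless another is named: electronic energy with zero-point energy, ωB97M-V/def2-TZVP//B3LYP-D3(BJ)/def2-SVP, the gas phase; a barrier is measured from the reactant at its lowest located minimum. Getting over the top of this step takes a barrier of 26.0 kcal/mol at ωB97M-V/def2-TZVP//B3LYP-D3(BJ)/def2-SVP in the gas phase, in electronic energy with zero-point energy, above the reactant at its lowest located minimum. And where does the step end? The open chain comes in with a reaction energy of -0.4 kcal/mol at ωB97M-V/def2-TZVP//B3LYP-D3(BJ)/def2-SVP in the gas phase, in electronic energy with zero-point energy, between the reactant and the product, each at its lowest located minimum.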